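Let us put the step on the board: `O(CC)C(c1c(c2c([n:7]c1)[nH]nc2)NC1CCOCC1)=O.[CH2:5](C=C)[Br:9]>>CCOC(=O)c1c(NC2CCOCC2)c2cn[nH]c2[n+:7]([CH2:5]C=C)c1.[Br-:9]`. We begin on the left side. N7 is a ring nitrogen without hydrogen, in a six-membered ring fused to a five-membered ring. One neighbour of N7 is a ring carbon bearing one hydrogen. The other neighbour is a fusion carbon, which is also bonded to the nitrogen of the five-membered ring that carries a hydrogen. The ester group stands on the ring carbon beyond the first neighbour, and the amino group, with its six-membered oxygen ring, stands on the ring carbon after that. In the allyl bromide, C5 is a methylene carbon bearing Br9 and a vinyl group.

The step is an SN2 attack on an alkyl halide by the ring nitrogen of a pyridine-type heteroarene.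

Two bonds change on the board: N7-C5 forms and C5-Br9 breaks. In the product, N7 carries a formal positive charge and the bromide stands alone as an anion. Now the questions. How long are these two bonds at the transition state? How straight is the line through N7, C5 and Br9? How much of each bond is present there? Which partner gives up charge? And what is the barrier?

In the reactant we have a C5-Br9 distance of 1.96 Å at the path's reactant end. The saddle point shows N7-C5 at 1.93 Å and C5-Br9 at 2.58 Å at the saddle point, with an angle N7-C5-Br9 of 161° at the saddle point. In the product we find N7-C5 at 1.49 Å at the end of the path.

Now for the extent of bonding. GFN2-xTB provided both the charges and the Wiberg bond orders. The saddle point has N7-C5 with a bond order of 0.36 at the saddle point and C5-Br9 with a bond order of 0.43.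

We turn to the two partners. The substrate has given up charge at the saddle point, and the allyl bromide has taken up charge at the saddle point.

That leaves the height of the climb. Energies are gas-phase free energy (1 atm, 298 K, Grimme's treatment of low modes), counted from the isolated molecules, if nothing else is said. OrbMol v2 (a neural network potential) yielded energies and geometries. For this step the calculation arrives at a barrier of 40.0 kcal/mol. The barrier belongs to a single initial conformer. The potential was trained to match ωB97M-V in def2-TZVPD.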